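`C[C@:2](c1ncco1)([CH2:5][CH:3]=[CH2:9])[CH:1]=[CH2:8]`

A: Take C2 in `C[C@:2](c1ncco1)([CH2:5][CH:3]=[CH2:9])[CH:1]=[CH2:8]>>C/[C:2](c1ncco1)=[CH:1]\[CH2:8][CH2:9][CH:3]=[CH2:5]`: it is a quaternary carbon that bears a methyl group, an oxazole ring joined through the ring carbon between nitrogen and oxygen, the vinyl group C1 and C8, and the allyl group C5, C3 and C9.

B: Which of these groups react?

A: The vinyl and the allyl group. Read along the chain, the carbons run C8, C1, C2, C5, C3, C9, with a double bond at each end and C2 and C5 in the middle.

B: What do the chain ends carry?

A: C8 and C9 are terminal methylene carbons with hydrogens alone on them. C1 and C3 each hold one hydrogen, and C5 is a methylene carbon attached to C2.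

B: What does the arrow do to this chain?

A: C9-C8 forms and C5-C2 breaks. The ends of the chain join, C2 parts from C5, and the two double bonds shift to C2 and C1 on one side and C3 and C5 on the other. This is a Cope rearrangement.

B: What becomes of C2?

A: In the reactant it is a stereocentre; in the product it is a doubly bonded carbon that still bears the methyl group and the oxazole ring, and the double bond between C2 and C1 is drawn as one defined isomer.

B: Does the oxazole ring change?

A: Its five ring atoms carry no label, and it is drawn the same on both sides of the arrow.

B: What shape do the reacting atoms take at the transition state?

A: C1, C2, C5, C3, C9 and C8 form a ring of six atoms there, and the ring is a boat.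

B: How high does the calculation place that boat?

A: Each number in a solvent rests on single points at the gas-phase geometries, in electronic energy at B3LYP-D3(BJ)/def2-SVP, and is set against the gas phase; the barrier is counted from the minimum at the reactant end of the path; up to 0.5 kcal/mol counts as about the same. The calculation finds a barrier of 32.6 kcal/mol in the gas phase for the boat.

B: C5 ends as the terminal methylene carbon of the product.

A: With the conductor-like model, acetonitrile lowers the barrier by 0.4 kcal/mol; toluene lowers it by 0.2 kcal/mol: both count as about the same as in the gas phase.

B: With SMD, acetonitrile lowers the barrier by 0.6 kcal/mol; toluene lowers it by 0.4 kcal/mol: the second counts as about the same as in the gas phase.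

A: Which of the two continuum models is used, the conductor-like one or SMD, moves the barrier by no more than 0.5 kcal/mol for either solvent.

B: The charges are IAO charges.

A: The labelled atoms are the chain carbons C1, C2, C3, C5, C8 and C9 as drawn, where C9-C8 forms, C5-C2 breaks, C3-C5 rises to a double bond, C2-C1 rises to a double bond, C9-C3 drops to a single bond and C1-C8 drops to a single bond.

B: The labelled atoms bear about as much charge, whatever its sign, at the transition state as at the reactant end of the path.

A: In every 100 steps computed alike whose labelled atoms bear about as much charge, signs aside, at the transition state, acetonitrile in the conductor-like model lowers the barrier in 51, raises it in 16 and leaves it about the same in 33: this step belongs to the 33 with about the same barrier; in SMD acetonitrile lowers this step's barrier. With the geometries unchanged, a better level, ωB97M-V/def2-TZVP, gives this step a gas-phase barrier of 43.2 kcal/mol.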